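Bonds to make and break, by their labels, in this reaction: `CC(C)O[C:6]([N-:7][N+:5]#[C:9]C)=[O:1]>>CC(C)O[c:6]1[n:7][n:5][c:9](C)[o:1]1`. The step drawn here, read from left to right, is a ring closure of an N-acyl nitrile imine to a 1,3,4-oxadiazole.

Note to self on the bookkeeping: one bond forms, C9-O1, and no connection between atoms breaks outright. N7-C6, C9-N5 and C6-O1 stay in place as connections, and each changes its order.

Reactant, read along the chain. C9 carries a methyl group and is triply bonded to N5. N5 is singly bonded to N7, and N7 is singly bonded to C6. C6 is doubly bonded to O1, and its third partner is an oxygen that bears the isopropyl group. Formal charges: plus on N5, minus on N7. They cancel, so the molecule is neutral overall. N7 carries no hydrogen. The five atoms C9, N5, N7, C6 and O1 form an open chain, with C9 at one end and O1 at the other.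

Now the changes. C9-O1 is the new bond, and it joins those two ends. C6-O1 drops to a single bond. N7-C6 rises to a double bond. C9-N5 goes from triple to double in a Kekulé drawing of the product.

What is new in the product is a neutral five-membered ring with no formal charges, holding O1, C6, N7, N5 and C9. C6 now bears the isopropoxy group as its ring substituent, and C9 bears the methyl group. No atom leaves and none comes in, so reactant and product are isomers.

On geometries from B3LYP-D3(BJ)/def2-SVP throughout: electronic energies in the gas phase, with barriers from the reactant at its lowest located minimum. Between M06-2X/def2-TZVP and ωB97M-V/def2-TZVP this step's barrier moves by -4.0 kcal/mol: from 13.3 kcal/mol to 9.3 kcal/mol. Among the 97 steps of its class computed alike the median move is -3.2 kcal/mol; between -3.4 kcal/mol and -3.1 kcal/mol lie eight of ten: this step lies under the lower end of that span. A next step of this class computed alike: its barrier at M06-2X/def2-TZVP plus the class's median, give or take 0.2 kcal/mol, is what to expect at ωB97M-V/def2-TZVP: it held in eight of ten or more of these steps. On this step itself 13.3 kcal/mol with the median added gives 10.1 kcal/mol, 0.8 kcal/mol from the 9.3 kcal/mol at ωB97M-V/def2-TZVP: outside that allowance; taken as it is, the barrier at M06-2X/def2-TZVP misses that at ωB97M-V/def2-TZVP by 4.0 kcal/mol; this step is itself among the 97 steps counted.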